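The sultine `COc1ccc([C:7]2=[CH:3][CH2:8][O:4][S@:1](=O)[CH2:9]2)cc1` carries a para-methoxyphenyl group on C7, and that carbon is joined by a double bond to C3, which bears one hydrogen. On its other side C7 is bonded to the methylene carbon C9, and C3 is bonded to the methylene carbon C8. C9 is attached to the sulfur S1 and C8 to the ring oxygen O4, and the O4-S1 bond completes a six-membered ring. S1 also bears a further oxygen, doubly bonded and outside the ring, and it is a stereocentre as drawn. The methoxy group stands on the arene carbon para to the one bonded to C7. The step as drawn is `COc1ccc([C:7]2=[CH:3][CH2:8][O:4][S@:1](=O)[CH2:9]2)cc1>>COc1ccc([C:7]([CH:3]=[CH2:8])=[CH2:9])cc1.O=[S:1]=[O:4]`. The step drawn here, read from left to right, is a retro-hetero-Diels-Alder loss of sulfur dioxide from a sultine to a diene. Two bonds break: C9-S1, between a methylene carbon and the sulfur, and C8-O4, between the other methylene carbon and the ring oxygen. C9-C7 rises to a double bond, and C3-C8 rises to a double bond. C7-C3 drops to a single bond. O4-S1 rises to a double bond. At the saddle point the reacting atoms form a ring of six atoms, and its shape is endo. In the diene `[CH2:8]=[CH:3][C:7](=[CH2:9])c1ccc(OC)cc1`, C9 and C8 are terminal methylene ends, C7 bears the aryl group on an inner position, and C3 bears its hydrogen. S1 departs with its two oxygens as sulfur dioxide, `O=S=O`. None of the bonds of the para-methoxyphenyl group changes. Barriers from the reactant at its lowest located minimum, in electronic energy, in the gas phase, on geometries optimised at B3LYP-D3(BJ)/def2-SVP. This step's barrier is 19.9 kcal/mol at B3LYP/def2-SVP and 18.4 kcal/mol at B3LYP-D3(BJ)/def2-SVP: it moves by -1.5 kcal/mol. Of its class 82 steps are computed alike: for them that move has a median of -0.5 kcal/mol, and eight of ten lie between -2.0 kcal/mol and +0.2 kcal/mol: this step lies inside that span. Between B3LYP/def2-SVP and B3LYP-D3(BJ)/def2-SVP the class's median move is small, -0.5 kcal/mol: on a next step of this class computed alike it is the allowance that counts: 1.5 kcal/mol around the barrier at B3LYP/def2-SVP with the median added, as in eight of ten or more of these steps. For this step the sum is 19.4 kcal/mol and the barrier at B3LYP-D3(BJ)/def2-SVP 18.4 kcal/mol: 1.0 kcal/mol apart, within the allowance; with nothing added the two barriers lie 1.5 kcal/mol apart; this step is itself among the 82 steps counted.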